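The bonds that have to be made and broken can be read from the labelled reaction `CC[C:7](C)=[N+:5]=[N-:6].N#CC[C:9]#[CH:8]>>CC[C@:7]1(C)[N:5]=[N:6][C:9](CC#N)=[CH:8]1`. As drawn, from left to right, this step is a 1,3-dipolar cycloaddition of a diazo compound to an alkyne. C7-C8 and N6-C9 are the two bonds that form, and each joins an atom of one starting molecule to an atom of the other. The left side holds two separate molecules. One is the diazo compound, in which C7 is the carbon of the diazo group, N5 the central nitrogen and N6 the terminal nitrogen. The other is an alkyne that is also a nitrile, with C8 as the terminal alkyne carbon and C9 as the internal one. The right side holds one molecule, a neutral ring of five atoms, in the order C7, N5, N6, C9, C8. C7-N5 drops to a single bond. C8-C9, a triple bond on the left, drops to a double bond. Each pair of atoms bonded on the left remains bonded on the right, and the formal charges on N5 and N6 are gone from the product as drawn. C7 carries a methyl group and an ethyl group and becomes a ring carbon with four different substituents, drawn as a single configuration. C8 carries a hydrogen. C9 carries the cyanomethyl group, whose methylene links the cyano group to the alkyne.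

Throughout this class two molecules become one; everything here is at B3LYP-D3(BJ)/def2-SVP in the gas phase, the geometries and harmonic frequencies too; for both reaction energies the reactant side's energy is taken off the product side's: a difference between the separate, relaxed molecules of the two sides; 298.15 K, every species an ideal gas at 1 atm. A correction of +18.7 kcal/mol leads from this step's reaction energy of -60.7 kcal/mol in electronic energy to -42.0 kcal/mol in free energy. By itself the entropy term is +15.4 kcal/mol: of two molecules' translation and rotation only one molecule's is left in the product; beside the entropy term stands +3.3 kcal/mol of zero-point energy and thermal enthalpy. Over all 22,021 computed steps in which two molecules become one, whatever their class, none larger than 28 non-hydrogen atoms, the correction has a median of +18.1 kcal/mol, and four in five lie between +16.1 kcal/mol and +19.7 kcal/mol; where no class is known, add 18.1 kcal/mol to the electronic reaction energy and keep a margin of 2.0 kcal/mol. The margin is too narrow for some kinds of joining, though, whose correction is only about 15 kcal/mol. Narrowed to this class (479 counted steps) the median correction is +17.6 kcal/mol and four in five fall between +15.8 kcal/mol and +19.3 kcal/mol; the step told here stands inside that range. The finer rule puts the reaction energy in free energy of a further step of the class at its electronic reaction energy plus 17.6 kcal/mol, margin 1.8 kcal/mol, that range's farthest reach from its median; both margins are on the correction between the two kinds of energy, neither on the level's own error. On this step the coarser rule gives -42.6 kcal/mol against -42.0 kcal/mol computed: 0.6 kcal/mol apart, inside the coarser rule's margin of 2.0 kcal/mol. By the class's median, -60.7 kcal/mol plus 17.6 kcal/mol, the estimate for this step is -43.1 kcal/mol: a gap of 1.1 kcal/mol to the computed -42.0 kcal/mol, inside the class's margin of 1.8 kcal/mol; of the two the rule by the count of molecules lands nearer.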